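`N/[CH:2]=[CH:6]/[C:9](=[O:5])[OH:8]`

Notes to self on the four-membered ring at the saddle point. The reacting atoms there form a ring of four: C2, C6, C9 and O8. Everything that changes in this step sits on or next to that ring.

The starting structure is `N/[CH:2]=[CH:6]/[C:9](=[O:5])[OH:8]`. The amino group stands on C2, C2 is double-bonded to C6, and C6 carries the acid carbon C9, which holds the carbonyl oxygen O5 and the hydroxyl oxygen O8. The product is `N[C@H:2]([OH:8])[CH:6]=[C:9]=[O:5]`. Reading one against the other: the hydroxyl group leaves the acid carbon and lands on the carbon that bears the amino group. C9-O8 breaks. C2-O8 forms. C6-C2 drops to a single bond. C9-C6 rises to a double bond. C9 ends up doubly bonded on both sides, to C6 and to O5, and C2 becomes a stereocentre carrying the amino group, the hydroxyl group and a hydrogen.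

The saddle point and the minima on both sides of it were optimised at B3LYP-D3(BJ)/def2-SVP; the other levels are single points on those structures.

Questions for later use. How high is the climb to this ring? What does each of the other levels make of the same climb? What does the dispersion term alone do to it?

Convention before any energy: what follows is electronic energy at B3LYP-D3(BJ)/def2-SVP in the gas phase wherever nothing else is named, with each barrier counted from the minimum at the reactant end of the path.

For the climb, keeping the structures of the saddle point and of the minima on both sides as B3LYP-D3(BJ)/def2-SVP gave them, the barrier in electronic energy above the minimum at the reactant end of the path in the gas phase is 55.1 kcal/mol at B3LYP-D3(BJ)/def2-SVP, 55.6 kcal/mol at B3LYP/def2-SVP, 58.0 kcal/mol at M06-2X/def2-TZVP and 54.6 kcal/mol at ωB97M-V/def2-TZVP.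

The energy between the two ends gets its own paragraph. At the geometry's own level the calculation gives a 32.5 kcal/mol reaction energy in electronic energy between the minima at the two ends of the path at B3LYP-D3(BJ)/def2-SVP in the gas phase. With the dispersion term left out it gives a 32.9 kcal/mol reaction energy in electronic energy between the minima at the two ends of the path at B3LYP/def2-SVP//B3LYP-D3(BJ)/def2-SVP in the gas phase. Next comes a 29.0 kcal/mol reaction energy in electronic energy between the minima at the two ends of the path at M06-2X/def2-TZVP//B3LYP-D3(BJ)/def2-SVP in the gas phase. The remaining level gives a 28.9 kcal/mol reaction energy in electronic energy between the minima at the two ends of the path at ωB97M-V/def2-TZVP//B3LYP-D3(BJ)/def2-SVP in the gas phase.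

Now the shifts of the barrier, same order of levels. According to the calculation, at B3LYP-D3(BJ)/def2-SVP, in electronic energy, the D3(BJ) dispersion term moves the barrier, counted from the minimum at the reactant end of the path, by 0.5 kcal/mol, which counts as about the same. Then, going from B3LYP-D3(BJ)/def2-SVP to M06-2X/def2-TZVP//B3LYP-D3(BJ)/def2-SVP, in electronic energy in the gas phase, raises the barrier, counted from the minimum at the reactant end of the path, by 2.9 kcal/mol. For the remaining level, going from B3LYP-D3(BJ)/def2-SVP to ωB97M-V/def2-TZVP//B3LYP-D3(BJ)/def2-SVP, in electronic energy in the gas phase, moves the barrier, counted from the minimum at the reactant end of the path, by 0.5 kcal/mol, which counts as about the same.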